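Picture what the forecaster had in hand. It saw the open chain `C[C:7](C)=[N:9]/[CH:5]=[C:2](/C)N`, the ring `C[C:7]1(C)[N:9]=[CH:5][C:2]1(C)N`, and the list of bonds that change. It saw no energy, no length and no bond order.

What can you read off the drawings yourself? C7 is double bonded to N9, N9 is single bonded to C5, and C5 is double bonded to C2. C7 carries two methyl groups. C2 carries a methyl group and an amino group. C2-C7 forms, so a ring of four atoms closes. C2-C5 drops to a single bond, C5-N9 rises to a double bond, and C7-N9 drops to a single bond. One new single bond is paid for with one double bond.

How did the forecaster get from there to a barrier? The forecaster reasoned that the closure should cost energy overall, since the new single bond would not repay the conjugation given up and the price of a small ring. It thought that the amino group would push electron density toward C2 (probably a mistake, since in an enamine the density builds up on the far carbon, here C5) and polarise the two ends of the chain, which should take something off the barrier. The forecaster concluded that the barrier would stay high all the same.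

Where on the path would the saddle point sit? The forecaster argued that a reaction costing energy should have a transition state close to the product in shape. It expected the two end carbons to be pyramidal and twisted there already. The new bond, it thought, would be stretched beyond a single bond yet clearly engaged.

Now to the calculation, geometry first. It puts C2-C7 at 2.22 Å at the transition state, against C2-C7 at 1.61 Å at the product end of the path. One convention before we ask how far the bonding has gone: by bond order is meant the Wiberg bond order in the IAO basis, by charge the IAO charge, at B3LYP-D3(BJ)/def2-SVP. The calculation assigns a bond order of 0.45 for C2-C7 at the transition state, and C2-C7 stands at 47% of its change in bond order. Around the ring it gives a bond order of 1.23 for C2-C5, a bond order of 1.60 for C5-N9 and a bond order of 1.27 for C7-N9. As for the course of the path, the path has a single stage.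

And the polarity of the two ends? On C2 the calculation finds a charge of 0.09 e on C2 at the reactant end of the path and a charge of 0.07 e on C2 at the transition state. On C7 it finds a charge of 0.17 e on C7 at the reactant end of the path and a charge of 0.14 e on C7 at the transition state.

How high is the climb? A second convention: energies are given in electronic energy at ωB97M-V/def2-TZVP//B3LYP-D3(BJ)/def2-SVP in the gas phase, unless something else is named, and a barrier is counted from the minimum at the reactant end of the path. The calculation yields a barrier of 51.6 kcal/mol in electronic energy above the minimum at the reactant end of the path at ωB97M-V/def2-TZVP//B3LYP-D3(BJ)/def2-SVP in the gas phase. For the ring against the chain it yields a reaction energy of 9.7 kcal/mol in electronic energy between the minima at the two ends of the path at ωB97M-V/def2-TZVP//B3LYP-D3(BJ)/def2-SVP in the gas phase.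

Now go through the guesses one at a time with me. On the new bond: the blind forecast of 2.15 Å for C2-C7 at the transition state came out 0.07 Å too short, which counts as a hit. On the place of the saddle point: the blind forecast that the transition state would be late does not hold: the transition state is central. On the energy: the blind forecast of 38.0 kcal/mol for the barrier in electronic energy above the minimum at the reactant end of the path at ωB97M-V/def2-TZVP//B3LYP-D3(BJ)/def2-SVP in the gas phase came out 13.6 kcal/mol too low.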